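`O=c1o[cH:3][c:4](C(F)(F)F)[cH:6][cH:1]1.CC(C)(C)[C:5]#[CH:2]>>CC(C)(C)[C:5]1=[CH:2][C@H:1]2C(=O)O[C@@H:3]1[C:4](C(F)(F)F)=[CH:6]2`

`O=c1o[cH:3][c:4](C(F)(F)F)[cH:6][cH:1]1.CO[C:5]#[CH:2]>>CO[C:5]1=[CH:2][C@H:1]2C(=O)O[C@@H:3]1[C:4](C(F)(F)F)=[CH:6]2`

Taken from left to right as drawn, the one reaction is a Diels-Alder reaction of a 2-pyrone with an alkyne and so is the other.

One group separates the two structures: the substituent on C5 is tert-butyl in the tert-butyl member and methoxy in the methoxy member. On the left-hand side of each reaction stand two molecules. One is the same pyrone in both members, a six-membered ring of five carbons and one oxygen, with a carbonyl group and a trifluoromethyl group on it. The other is a terminal alkyne, whose C2 carries hydrogen and whose C5 carries the varied group. On the right-hand side of each reaction stands one bicyclic molecule: a six-membered all-carbon ring spanned by a bridge of a carbonyl carbon and an oxygen atom. In both members two bonds form, C1-C2 and C3-C5, and none of the bonds drawn on the left-hand side is broken. C1 stands next to the carbonyl carbon, C3 next to the ring oxygen. C1-C6 and C4-C3 each drop to a single bond, and C6-C4 rises to a double bond. C2-C5, a triple bond on the left-hand side, is a double bond on the right-hand side. The varied group sits directly on C5, an atom whose bonds change, on both sides. On the left-hand side C5 is an alkyne carbon; on the right-hand side it is a carbon of the double bond C2-C5, with C3 as its new neighbour. In the tert-butyl member a quaternary carbon is joined to C5, in the methoxy member an oxygen atom carrying a methyl group.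

What is compared throughout is the electronic reaction energy at B3LYP-D3(BJ)/def2-SVP; a difference of 1.0 kcal/mol or less is too close to call; above that, the lower reaction energy is the more negative or less positive one; reactants and products keep their gas-phase structures, and the solvent model is applied to these in a single-point calculation; right-hand side less left-hand side, taken between the separate, relaxed molecules of the two sides: that is either member's reaction energy. In the gas phase, -40.3 kcal/mol is computed as the reaction energy of the tert-butyl member, -48.4 kcal/mol as that of the methoxy member: the methoxy member is lower in reaction energy by 8.1 kcal/mol. Taken in a conductor-like polarizable continuum model of acetonitrile, the reaction energy is -38.8 kcal/mol in the tert-butyl member's case and -46.4 kcal/mol in the methoxy member's: the methoxy member is lower in reaction energy by 7.6 kcal/mol. The methoxy member's reaction energy less the tert-butyl member's equals the energy of an exchange on paper, in which the methoxy member's reaction runs forwards and the tert-butyl member's backwards. The shifts from the gas phase to the conductor-like model of acetonitrile are +1.5 kcal/mol (the tert-butyl member) and +2.0 kcal/mol (the methoxy member); the difference between the two changes by 0.5 kcal/mol, from -8.1 kcal/mol to -7.6 kcal/mol. In this class, where 533 pairs of 315 reactions are counted, 0.5 kcal/mol is the median size of a difference's change, 2.0 kcal/mol that of a reaction energy's shift; in eight pairs out of ten the change is 0.9 kcal/mol or less; ranking is possible in the gas phase for 414 pairs: in the conductor-like model of acetonitrile the ranking comes out the same in 383, opposite in none, too close to call in 31; this pair is part of that count. For a pair of the class that was not counted, no correction is applied: the difference in the gas phase is taken over in the conductor-like model of acetonitrile, and eight times out of ten that misses by 0.9 kcal/mol or less; in 383 of the 414 ranked pairs the lower member stays the same; one reaction energy alone shifts by 2.0 kcal/mol in the median, at least double the 0.5 kcal/mol of a difference; what is measured is the change of medium, not the error of the continuum model. The rule, applied to this pair, misses by 0.5 kcal/mol, within the 0.9 kcal/mol allowed; the methoxy member stays the lower member, in the gas phase and in the conductor-like model of acetonitrile.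

How often such an estimate holds was counted on some computed cases of the class; for further cases it may hold less often.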